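Look at the board: `CC(C)[N:6]=[N+:8]=[N-:4].CC[C:3](C)=[CH2:5]>>CC[C@@:3]1(C)[N:6](C(C)C)[N:8]=[N:4][CH2:5]1`. What sits on the reacting atoms? N6, the nitrogen at one end of the azide, carries an isopropyl group, and N8 in the middle carries nothing beyond its two neighbours. N4 at the other end is bare as well. On the alkene, C3 bears a methyl and an ethyl group, while C5 is a plain methylene end. Notice the formal charges too: plus on N8, minus on N4, and none anywhere in the product.

The step drawn here, read from left to right, is a 1,3-dipolar cycloaddition of an azide to an alkene. Which atoms must meet? Follow the labels and you see that N6-C3 forms and N4-C5 forms. C3-C5 drops to a single bond, and so does N6-N8. The product holds a ring of five atoms: C3, N6, N8, N4 and C5, with a double bond drawn between N8 and N4. C3 is now bonded to methyl, ethyl, N6 and C5, and the isopropyl group has stayed on N6.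

With only these drawings in hand, what would you say about the energies? The forecaster reasoned that trading two pi bonds for two sigma bonds would pay, and that the closed ring and the lost freedom of motion would take back a part of the gain. The forecaster concluded that the step should release energy on balance. The forecaster argued that the two alkyl groups on C3 would do little for the alkene's orbitals. It also reasoned that bringing C3 up to N6 and its isopropyl group would add to the cost of the climb.

How high is the climb in the calculation? Here the level is ωB97M-V/def2-TZVP//B3LYP-D3(BJ)/def2-SVP in the gas phase, energies are told in electronic energy and a barrier is measured from the separated molecules, save where something else is named. The calculation arrives at a barrier of 21.0 kcal/mol above the separated molecules, in electronic energy at ωB97M-V/def2-TZVP//B3LYP-D3(BJ)/def2-SVP in the gas phase. The blind forecast of 26.0 kcal/mol for the barrier in electronic energy above the separated molecules at ωB97M-V/def2-TZVP//B3LYP-D3(BJ)/def2-SVP in the gas phase came out 5.0 kcal/mol too high.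

Keep the structures as they are and change only the method: what happens to the number? With the saddle point and the minima on both sides kept as optimised at B3LYP-D3(BJ)/def2-SVP, the barrier in electronic energy above the separated molecules in the gas phase comes to 14.4 kcal/mol at B3LYP-D3(BJ)/def2-SVP, 21.3 kcal/mol at B3LYP/6-31G(d), 18.9 kcal/mol at B3LYP-D3(BJ)/def2-TZVP, 18.1 kcal/mol at ωB97X-D/def2-SVP and 21.0 kcal/mol at ωB97M-V/def2-TZVP. Now set each one against the method that built the geometries. With B3LYP-D3(BJ)/def2-SVP as the reference, B3LYP/6-31G(d)//B3LYP-D3(BJ)/def2-SVP gives a barrier, counted from the separated molecules, that is 6.9 kcal/mol higher, in electronic energy in the gas phase. Next, with B3LYP-D3(BJ)/def2-SVP as the reference, B3LYP-D3(BJ)/def2-TZVP//B3LYP-D3(BJ)/def2-SVP gives a barrier, counted from the separated molecules, that is 4.5 kcal/mol higher, in electronic energy in the gas phase. Then, with B3LYP-D3(BJ)/def2-SVP as the reference, ωB97X-D/def2-SVP//B3LYP-D3(BJ)/def2-SVP gives a barrier, counted from the separated molecules, that is 3.7 kcal/mol higher, in electronic energy in the gas phase.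

Where does the step lead? The path closes with a reaction energy of -25.4 kcal/mol between the minima at the two ends of the path, in electronic energy at ωB97M-V/def2-TZVP//B3LYP-D3(BJ)/def2-SVP in the gas phase. The same path carries a reaction energy of -21.3 kcal/mol between the minima at the two ends of the path, in electronic energy at B3LYP-D3(BJ)/def2-SVP in the gas phase. The step also has a reaction energy of -29.0 kcal/mol between the separate, relaxed molecules of the two sides, in electronic energy at ωB97M-V/def2-TZVP//B3LYP-D3(BJ)/def2-SVP in the gas phase. The blind forecast of -21.0 kcal/mol for the reaction energy in electronic energy between the separate, relaxed molecules of the two sides at ωB97M-V/def2-TZVP//B3LYP-D3(BJ)/def2-SVP in the gas phase came out 8.0 kcal/mol too high.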